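`COCc1ccccc1[C:5]1=[CH:6][C:10](=[O:8])[C:3](=[O:7])[O:2]1`

As drawn, C5 carries a phenyl ring, and the ring carbon next to the one attached to C5 bears a methoxymethyl group. C5 is also bonded to O2 and double-bonded to C6, and C6 bears one hydrogen. C6 is bonded to C10, a ketone carbon with O8 on it. C10 is bonded to C3, an ester carbonyl carbon with O7 on it, and C3 is bonded to O2. The reaction reads `COCc1ccccc1[C:5]1=[CH:6][C:10](=[O:8])[C:3](=[O:7])[O:2]1>>COCc1ccccc1[C:5]([CH:6]=[C:10]=[O:8])=[O:2].[C-:3]#[O+:7]`. As drawn, from left to right, this step is a loss of carbon monoxide from a furan-2,3-dione to an alpha-oxoketene.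

The left side is a single molecule, `COCc1ccccc1[C:5]1=[CH:6][C:10](=[O:8])[C:3](=[O:7])[O:2]1`, whose central ring has five atoms, four carbons and one oxygen. The right side is two molecules. One is `COCc1ccccc1C(=O)C=C=O`, an open chain on the phenyl ring. The other is `[C-:3]#[O+:7]`, carbon monoxide, made up of C3 and O7.

Two bonds break, O2-C3 and C3-C10, and both belong to C3. On the right side, O7 is the only partner of C3. No bond forms between atoms that stand apart on the left side. O2-C5 rises to a double bond, and O2 becomes a ketone oxygen on C5. C6-C5 drops to a single bond. C10-C6 rises to a double bond, and C10 ends up bonded to C6 and O8 alone, as the central carbon of the ketene end of the chain. C3-O7 rises to the triple bond of carbon monoxide.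

All energies are electronic energies in the gas phase; reaction energies are differences between the separate, relaxed molecules of the two sides; the geometries come from B3LYP-D3(BJ)/def2-SVP and stay the same at both levels. At B3LYP-D3(BJ)/def2-SVP this step's reaction energy is 22.4 kcal/mol; at B3LYP-D3(BJ)/def2-TZVP it is 14.9 kcal/mol: a shift of -7.5 kcal/mol. Within the class, over 350 counted steps, shifts run from -7.7 kcal/mol to -6.1 kcal/mol in eight cases of ten, with a median of -6.6 kcal/mol; this step is among those counted and lies inside that span. With a further step of this class in hand, the estimate of the reaction energy at B3LYP-D3(BJ)/def2-TZVP is the value at B3LYP-D3(BJ)/def2-SVP less 6.6 kcal/mol, with a margin of 1.1 kcal/mol (how far that span reaches from its median); the margin tells how well the one level can stand in for the other in this class, not how accurate either is. For this step the rule yields 22.4 kcal/mol less 6.6 kcal/mol, that is 15.8 kcal/mol; at B3LYP-D3(BJ)/def2-TZVP the calculation gives 14.9 kcal/mol; the two values lie 0.9 kcal/mol apart, inside the margin.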